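Before trusting any barrier, ask what the drawing alone can settle, and start with the step `C[C:8](=[O:1])/[CH:5]=[C:2](/c1cccc(F)c1)[CH3:6]>>C/[C:8]([OH:1])=[CH:5]/[C:2](c1cccc(F)c1)=[CH2:6]`. C8 carries O1 and a methyl group. C5 carries one hydrogen and links C8 to C2. C2 bears a fluorine-substituted benzene ring and the methyl carbon C6, which holds H6. What must change can be read off as well: H6-C6 breaks and H6-O1 forms. C6-C2 rises to a double bond, C2-C5 drops to a single bond, C5-C8 rises to a double bond, and C8-O1 drops to a single bond.

As drawn, from left to right, this step is a [1,5] sigmatropic shift of hydrogen from a methyl group, cis to the carbonyl group, to the oxygen of an enone or enal, giving a dienol.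

What remains open? How high is the climb to the saddle point where H6 travels between C6 and O1? Which kind of energy is being quoted, and from which zero? A barrier means nothing until those terms are fixed, and here the level is ωB97M-V/def2-TZVP//B3LYP-D3(BJ)/def2-SVP in the gas phase, energies are told in electronic energy and a barrier is measured from the reactant at its lowest located minimum, save where something else is named. On those terms the calculation arrives at a barrier of 28.8 kcal/mol at ωB97M-V/def2-TZVP//B3LYP-D3(BJ)/def2-SVP in the gas phase, in electronic energy, above the reactant at its lowest located minimum.

A sceptic next asks what happens when the bare electronic energy is replaced. Zero-point energy comes first, and with it the saddle point stands at a barrier of 26.1 kcal/mol at ωB97M-V/def2-TZVP//B3LYP-D3(BJ)/def2-SVP in the gas phase, in electronic energy with zero-point energy, above the reactant at its lowest located minimum. And the correction by itself? Going from electronic energy to electronic energy with zero-point energy at B3LYP-D3(BJ)/def2-SVP in the gas phase lowers the barrier, counted from the reactant at its lowest located minimum, by 2.7 kcal/mol.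

Enthalpy is the next kind to check, and here the computed figure is a barrier of 25.4 kcal/mol at ωB97M-V/def2-TZVP//B3LYP-D3(BJ)/def2-SVP in the gas phase, in enthalpy, above the reactant at its lowest located minimum.

What of free energy? The harmonic treatment brings a barrier of 27.4 kcal/mol at ωB97M-V/def2-TZVP//B3LYP-D3(BJ)/def2-SVP in the gas phase, in free energy (harmonic, 1 atm), above the reactant at its lowest located minimum. Handling the low modes after Grimme brings a barrier of 27.0 kcal/mol at ωB97M-V/def2-TZVP//B3LYP-D3(BJ)/def2-SVP in the gas phase, in free energy (low modes after Grimme, 1 atm), above the reactant at its lowest located minimum.

One convention still needs checking. The standard state says which fixed concentration of a dissolved species, or which fixed pressure of a gas, a free energy refers to. With that reference changed, the harmonic treatment stands at a barrier of 27.4 kcal/mol at ωB97M-V/def2-TZVP//B3LYP-D3(BJ)/def2-SVP in the gas phase, in free energy (harmonic, 1 M), above the reactant at its lowest located minimum. The Grimme treatment stands at a barrier of 27.0 kcal/mol at ωB97M-V/def2-TZVP//B3LYP-D3(BJ)/def2-SVP in the gas phase, in free energy (low modes after Grimme, 1 M), above the reactant at its lowest located minimum.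

From where has all this been counted? Each of these figures starts from the reactant at its lowest located minimum. The minimum at the reactant end of the path is a starting point of its own, and from there the calculation has a barrier of 28.7 kcal/mol at ωB97M-V/def2-TZVP//B3LYP-D3(BJ)/def2-SVP in the gas phase, in electronic energy, above the minimum at the reactant end of the path.

Where, finally, does the step lead?

The path ends with a reaction energy of 8.8 kcal/mol at ωB97M-V/def2-TZVP//B3LYP-D3(BJ)/def2-SVP in the gas phase, in electronic energy, between the minima at the two ends of the path.

The step has a reaction energy of 10.3 kcal/mol at B3LYP-D3(BJ)/def2-SVP in the gas phase, in electronic energy, between the minima at the two ends of the path.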